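The forecaster could see the two drawn molecules, the product, the list of bonds that change, and the method that was going to be applied. It could see no energy, no length and no bond order. The whole change is `C[C:1](N)=[O:2].C[CH2:7][N:4]=O>>C[C:1](N)([O:2][N:4]=O)[CH2:7]C`. To fix the names, partner A is `C[CH2:7][N:4]=O`, which bears N4 and C7, and partner B is `C[C:1](N)=[O:2]`, which bears C1 and O2. Read off the drawings, the ethyl carbon C7 is bonded to the nitroso nitrogen N4 at the start and to the former carbonyl carbon C1 at the end. C7-C1 forms, N4-O2 forms and C7-N4 breaks. The product `C[CH2:7][C:1](C)(N)[O:2][N:4]=O` carries the amino group, a methyl group, the ethyl group and the oxygen-bound nitroso unit on one saturated carbon. The four reacting atoms C1, O2, N4 and C7 make up a ring of four atoms at the transition state.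

From the structures alone the forecaster reasoned that neither molecule would act as a strong nucleophile or electrophile toward the other. It thought that the amino group should deactivate the carbonyl group, and that an alkyl carbon bound to nitrogen should be a poor migrating group. The forecaster concluded that a saturated carbon passing across a ring of four atoms should cost far more than any polar addition would. On geometry, the forecaster pictured C7 roughly midway between the nitrogen that it leaves and the carbon that it joins. It reasoned that the carbonyl pi bond should have to give way before the new single bonds could develop, so the transition state was expected near the middle of the path. The forecaster thought that the new carbon-carbon contact should still be somewhat longer than the stretched carbon-nitrogen bond, since carbon-carbon bonds were expected to form late in a migration of this type.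

Now to the computed structure, beginning with the bond being made to carbon. The optimised saddle point has C7-C1 at 2.12 Å at the transition state, against C7-C1 at 1.54 Å at the product end of the path. On that distance, the blind forecast of 2.15 Å for C7-C1 at the transition state is 0.03 Å longer than the calculated value and counts as a hit. The bond being given up starts with C7-N4 at 1.48 Å at the reactant end of the path, and the saddle point shows C7-N4 at 2.28 Å at the transition state. The forecast of 2.05 Å for C7-N4 is 0.23 Å shorter than the calculated value. The guess that the new carbon-carbon contact would be longer than the stretched carbon-nitrogen bond does not hold. The third bond of the ring, between nitrogen and oxygen, appears with N4-O2 at 1.76 Å. The vibration that carries the system over the top is a single imaginary frequency of 442i cm-1, and C7-C1 makes up 70% of the stretching of the three forming and breaking bonds in the imaginary mode.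

How far has each bond come at this point? A word on definitions: the charges are IAO charges and the bond orders are of Wiberg's kind, in the IAO basis, at B3LYP-D3(BJ)/def2-SVP. For the bond that is given up, C7-N4 has covered 72% of the way to its product bond order at the transition state. For the two that are made, C7-C1 has covered 45% of the way to its product bond order, and N4-O2 has covered 50% of the way to its product bond order. Over the set, on average the three forming and breaking bonds stand at 56% of their change in bond order. Regarding the place of the saddle point on the path, the blind forecast that the transition state would be central holds: this is a central transition state.

That leaves the cost. For the energies, what follows is electronic energy at M06-2X/def2-TZVP on geometries from B3LYP-D3(BJ)/def2-SVP in the gas phase wherever nothing else is named, with each barrier counted from the complex of the two partners. A split into the bending of each molecule and the pull between them is available, and in it the 46.8 kcal/mol of electronic energy to distort partner A, the 22.8 kcal/mol of electronic energy to distort partner B and the electronic interaction energy of -13.3 kcal/mol between them add up to the barrier of 56.3 kcal/mol in electronic energy above the separated molecules at B3LYP-D3(BJ)/def2-SVP in the gas phase. Between the end points the calculation finds a reaction energy of 16.1 kcal/mol in electronic energy between the minima at the two ends of the path at M06-2X/def2-TZVP//B3LYP-D3(BJ)/def2-SVP in the gas phase. The climb itself comes out as a barrier in electronic energy above the complex of the two partners at M06-2X/def2-TZVP//B3LYP-D3(BJ)/def2-SVP in the gas phase that comes to 72.6 kcal/mol. As to this height, the blind forecast of 58.0 kcal/mol for the barrier in electronic energy above the complex of the two partners at M06-2X/def2-TZVP//B3LYP-D3(BJ)/def2-SVP in the gas phase lies 14.6 kcal/mol under the calculated value.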